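What has to happen to the bonds in this step, and how far does its barrier depend on the kind of calculation?

Let us take it slowly: in the reaction `[H]/[N:4]=[C:2](\O)[N:7](N)[C:9](=O)O>>N/[N:7]=[C:2](\O)[NH:4][C:9](=O)O`, C9-N4 forms and N7-C9 breaks. In this step, as in every member of its class, a carbon-nitrogen bond forms, a carbon-nitrogen bond breaks, a carbon-nitrogen single bond becomes a double bond and a carbon-nitrogen double bond becomes a single bond; the members are steps that start from one molecule, all from two public data sets and recomputed here. For the class it counts which bonds change and which of them share an atom, nothing else in the molecule; no member has more than 9 non-hydrogen atoms.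

Take the atoms of the reactant one at a time, beginning with C2. It carries a hydroxyl group, a double bond to N4 and a single bond to N7. N4 bears one hydrogen and has no other neighbour beyond C2. N7 bears no hydrogen: its three bonds go to C2, to C9 and to an amino group. C9 is the carbon of a carboxyl group. The molecule is an open chain, and no atom carries a formal charge as drawn.

The carboxyl group has to pass from N7 to N4. In the same step N7-C2 rises to a double bond and C2-N4 drops to a single bond. At the saddle point, N4, C2, N7 and C9 form a ring of four atoms. In the product, N4 bears the carboxyl group and one hydrogen, and N7 bears the amino group and a double bond to C2.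

The geometries come from B3LYP-D3(BJ)/def2-SVP; the barriers, electronic energies in the gas phase, count from the minimum at the reactant end of the path. This step's barrier is 37.8 kcal/mol at M06-2X/def2-TZVP and 36.6 kcal/mol at ωB97M-V/def2-TZVP: it moves by -1.2 kcal/mol. The class's own record, 83 steps computed alike: a median move of -1.7 kcal/mol, eight of ten from -2.7 kcal/mol to -1.2 kcal/mol: this step lies at the upper edge of that span. For a next step computed alike expect the barrier at ωB97M-V/def2-TZVP within 1.0 kcal/mol of its barrier at M06-2X/def2-TZVP plus the class's median: eight of ten or more of the counted steps lay inside. This step's own barriers, 37.8 kcal/mol at M06-2X/def2-TZVP and 36.6 kcal/mol at ωB97M-V/def2-TZVP, differ by 1.2 kcal/mol; adding the median gives 36.1 kcal/mol and leaves 0.5 kcal/mol: within the allowance. This step is itself among the 83 steps counted.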